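A: Faced with `C[N:6](C)[C@:3](C)(N)[C@@H:1](C)[NH2:7]>>C[N:6](C)[C@@H:1](C)[C:3](C)(N)[NH2:7]`, the forecaster pictured N7 moving from C1 to C3 and N6 moving from C3 to C1.

B: Start with what the drawing itself shows. Which atoms carry what?

A: C3 carries a methyl group, an amino group and the dimethylamino nitrogen N6. C1 carries a methyl group, a hydrogen and the primary amino nitrogen N7. C3-N7 and C1-N6 form, while C3-N6 and C1-N7 break. The reacting atoms form a ring of four atoms at the transition state.

B: What cost was foreseen for that exchange?

A: The forecaster reasoned that two strong carbon-nitrogen bonds would have to stretch at once. It thought that the nitrogen lone pairs would soften this cost without removing it. It expected the barrier to reflect two stretched bonds with no strong relief.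

B: Which of the two breaking bonds should stretch further?

A: The forecaster reasoned that the groups on C3 would push N6 out first. It expected C3-N6 to be somewhat longer than C1-N7 at the saddle point.

B: And where should the saddle point lie along the path?

A: The forecaster argued that reactant and product should be nearly balanced in energy. It judged that the product should be slightly favoured with the dimethylamino group on the less substituted carbon. It concluded that the transition state should be central.

B: Then let us go through the calculation, beginning with the two bonds that break. What does the reactant look like?

A: The calculation starts from C3-N6 at 1.49 Å at the reactant end of the path and C1-N7 at 1.46 Å.

B: And at the saddle point, taking C3-N6 on its own?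

A: The optimised structure has C3-N6 at 2.26 Å at the transition state. The forecast of 2.15 Å for C3-N6 was 0.11 Å too short, which counts as a hit.

B: Now the partner bond on C1.

A: That structure has C1-N7 at 2.09 Å. The forecast of 2.05 Å for C1-N7 was 0.04 Å too short, which counts as a hit. Side by side, C1-N7 at the transition state, 2.09 Å, is shorter than C3-N6, 2.26 Å.

B: What about the two bonds that form?

A: The same structure has C3-N7 at 2.19 Å at the transition state and C1-N6 at 2.12 Å. The calculation ends with C3-N7 at 1.48 Å at the product end of the path and C1-N6 at 1.46 Å.

B: Is this a true saddle point, and what moves in it?

A: The calculation yields a single imaginary frequency of 720i cm-1. C1-N7 makes up 41% of the stretching of the four forming and breaking bonds in the imaginary mode, while C1-N6 makes up 35% of the stretching of the four forming and breaking bonds in the imaginary mode. For the remaining pair, C3-N7 makes up 13% of the stretching of the four forming and breaking bonds in the imaginary mode, and C3-N6 makes up 11% of the stretching of the four forming and breaking bonds in the imaginary mode.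

B: Distances are one measure. How do the electrons count the same four bonds?

A: By bond order is meant the Wiberg bond order in the IAO basis, by charge the IAO charge. For the breaking pair the saddle point carries a bond order of 0.15 for C3-N6 at the transition state and a bond order of 0.40 for C1-N7. For the forming pair it carries a bond order of 0.19 for C3-N7 and a bond order of 0.35 for C1-N6.

B: What happens to the charge on the two nitrogens?

A: The computed values begin with -0.27 e on N6 at the reactant end of the path and -0.56 e on N7. The saddle point has -0.45 e on N6 at the transition state and -0.74 e on N7.

B: How far has each bond come, then?

A: C3-N6 has covered 85% of the way to its product bond order, and C1-N7 has covered 62% of the way to its product bond order. On the forming side, C3-N7 has covered 19% of the way to its product bond order, and C1-N6 has covered 34% of the way to its product bond order. The four forming and breaking bonds have made 50% of their change in bond order on average. The blind forecast that the transition state would be central holds: the saddle point is central.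

B: How do the four bonds run along the path?

A: Along the path the bonds change in one stage. Along the path C1-N7 lags behind C3-N6, and along the path C1-N7 changes before C3-N7.

B: That leaves the energies.

A: Energies are given in electronic energy at B3LYP-D3(BJ)/def2-SVP in the gas phase, unless something else is named, and a barrier is counted from the minimum at the reactant end of the path. The calculation places the step at a -3.2 kcal/mol reaction energy in electronic energy between the minima at the two ends of the path at B3LYP-D3(BJ)/def2-SVP in the gas phase.

B: And the climb to the saddle point?

A: The climb comes out as an 89.3 kcal/mol barrier in electronic energy above the minimum at the reactant end of the path at B3LYP-D3(BJ)/def2-SVP in the gas phase. The blind forecast of 49.0 kcal/mol for the barrier in electronic energy above the minimum at the reactant end of the path at B3LYP-D3(BJ)/def2-SVP in the gas phase was 40.3 kcal/mol too low.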